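I start from the drawing: `c1ccc([C:6]#[N+:3][CH2-:7])cc1.CC(C)[C:2]#[CH:4]>>CC(C)[C:2]1=[CH:4][C:6](c2ccccc2)=[N:3][CH2:7]1`. I read the left side atom by atom. A phenyl ring sits on C6. C6 is joined to N3 by a triple bond. N3 carries the formal positive charge. C7 sits on N3 as a methylene end, and C7 carries the formal negative charge. That is one partner, and its reacting ends are C6 and C7, with N3 between them. Now the other partner. Its triple bond runs between C2 and C4. An isopropyl group sits on C2. C4 carries one hydrogen. As drawn, from left to right, this step is a 1,3-dipolar cycloaddition of a nitrile ylide to an alkyne.

Now I read the right side. The drawn product has a five-membered ring, and that ring holds one nitrogen. The phenyl ring stays on C6. The isopropyl group stays on C2. Both formal charges are gone. Two bonds form: C6-C4 and C7-C2. C4-C2 stands as a triple bond on the left and as a double bond on the right. C6 and N3 are joined by a double bond on the right. C7-N3 is drawn single on both sides.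

What I want from the calculation is the path itself: where the transition state lies, how high the barrier is, and how far the two new bonds have come there.

I fix my terms now. The level is B3LYP-D3(BJ)/def2-SVP in the gas phase, the energies are given in electronic energy and a barrier is counted from the complex of the two partners, unless something else is named. By bond order is meant the Wiberg bond order in the IAO basis.

I look at the two new bonds, C6-C4 and C7-C2. 25% of the way along the stretch of the path in which the bonds change, the electronic energy at B3LYP-D3(BJ)/def2-SVP in the gas phase lies 11.1 kcal/mol above the complex of the two partners; C6-C4 measures 2.48 Å (bond order 0.18), C7-C2 measures 2.56 Å (0.17).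

Where does the transition state lie? 28% of the stretch of the path in which the bonds change lies before the transition state. How high is the barrier? The calculation puts it at an 11.2 kcal/mol barrier above the complex of the two partners, in electronic energy at B3LYP-D3(BJ)/def2-SVP in the gas phase. Beside that figure comes a 13.1 kcal/mol barrier above the complex of the two partners, in electronic energy at ωB97M-V/def2-TZVP//B3LYP-D3(BJ)/def2-SVP in the gas phase. How far have the two new bonds come at the transition state? At the transition state the two forming bonds stand, on average, at 19% of their change in bond order; under 40% counts as early and over 60% as late, so it is early; the per cent of the stretch measures something else, the place on the way.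

I return to C6-C4 and C7-C2. 49% of the way along the stretch of the path in which the bonds change, the electronic energy at B3LYP-D3(BJ)/def2-SVP in the gas phase lies 4.2 kcal/mol above the complex of the two partners; C6-C4 measures 2.25 Å (bond order 0.49), C7-C2 measures 2.20 Å (0.50). At 49% of that stretch the path is not yet at its end: the energy there lies 93.4 kcal/mol above the minimum at the product end of the path. The calculation finds a reaction energy that comes to -89.2 kcal/mol between the minima at the two ends of the path, in electronic energy at B3LYP-D3(BJ)/def2-SVP in the gas phase.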